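`C[C:5](=[O:9])[C@@H:2](c1ccncc1)[SiH3:3]>>C/[C:5]([O:9][SiH3:3])=[CH:2]\c1ccncc1`

`C[Si](C)(C)C[C@@H:2]([C:5](C)=[O:9])[SiH3:3]>>C[Si](C)(C)C/[CH:2]=[C:5](\C)[O:9][SiH3:3]`

Each of the two reactions drawn here, read from left to right, is a 1,3-shift of a silyl group from carbon to oxygen.

The one thing that differs between the two structures is the group on C2. The 4-pyridyl member carries a pyridine ring there, joined through the ring carbon opposite the nitrogen. The (trimethylsilyl)methyl member carries a methylene that bears a trimethylsilyl group, and the silicon of that group stands two bonds away from C2. Everything else is shared. Each starting molecule is a methyl ketone, with C5 as the carbonyl carbon and O9 as its oxygen. The neighbouring carbon, C2, holds one hydrogen, the silyl group on Si3 and the varied group. In both members the Si3-O9 bond forms and the Si3-C2 bond breaks. C2-C5 rises to a double bond, and C5-O9 drops to a single bond. The varied group therefore sits directly on a reacting atom, one that gives up its silicon and becomes an end of the new double bond. No bond of the trimethylsilyl group changes in the drawing, and neither does any bond of the pyridine ring. Each product is a silyl enol ether: O9 carries the silyl group, C5 keeps its methyl, and C2 keeps its hydrogen and the varied group.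

Both members' barriers are counted from the reactant at its lowest located minimum; the geometries come from B3LYP-D3(BJ)/def2-SVP for both kinds of energy, the harmonic frequencies from the same level; the level and the medium stay the same throughout: B3LYP-D3(BJ)/def2-SVP, in the gas phase; a gap is called only where it is larger than 1.0 kcal/mol; 298.15 K and 1 atm, ideal gas, are the conditions of the free energies.

In electronic energy, the 4-pyridyl member has a barrier of 26.4 kcal/mol and the (trimethylsilyl)methyl member one of 29.6 kcal/mol; the 4-pyridyl member's is the lower by 3.2 kcal/mol.

The barriers in free energy are 27.1 kcal/mol for the 4-pyridyl member and 29.6 kcal/mol for the (trimethylsilyl)methyl member: the 4-pyridyl member has the lower one, by 2.5 kcal/mol.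

The 4-pyridyl member's barrier moves by +0.7 kcal/mol from electronic energy to free energy, the (trimethylsilyl)methyl member's by 0.0 kcal/mol; the (trimethylsilyl)methyl member's barrier less the 4-pyridyl member's makes a gap of +3.2 kcal/mol before the change and of +2.5 kcal/mol after, a move of 0.7 kcal/mol.

Over 196 counted pairs, made of 185 reactions of this class, by size, the median move is 0.4 kcal/mol for a barrier and 0.5 kcal/mol for a gap, and eight gaps of ten move by 0.9 kcal/mol or less; where the gap is called in electronic energy, in 127 pairs, the order holds in free energy in 105, turns in none and is too close to call in 22; this pair is among those counted.

Where a further pair of the class comes in, the gap in free energy is usually found within 0.9 kcal/mol of the gap in electronic energy; a single barrier moves no further here than a gap: 0.4 kcal/mol in the median against 0.5 kcal/mol; the 0.9 kcal/mol comes from the spread of the gaps' moves and holds nothing of the error of the harmonic treatment.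

With 0.7 kcal/mol, the move of this pair's gap lies within the 0.9 kcal/mol that eight of ten keep; the pair's order holds: the 4-pyridyl member has the lower barrier in electronic energy and in free energy.

How often such an estimate holds was counted on some computed cases of the class; for further cases it may hold less often.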